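Let's open with the frontier orbital energies of the two molecules that meet in this step: `Fc1cccc([C:2]#[CH:1])c1.C[B:4](C)[Cl:3]>>C[B:4](C)/[CH:1]=[C:2](/c1cccc(F)c1)[Cl:3]`. Partner A is `[CH:1]#[C:2]c1cccc(F)c1`, which bears C1 and C2, and partner B is `C[B:4](C)[Cl:3]`, which bears Cl3 and B4. Partner A brings the HOMO of partner A at -6.7 eV at B3LYP-D3(BJ)/def2-SVP and the LUMO of partner A at -1.3 eV at B3LYP-D3(BJ)/def2-SVP. Partner B brings the HOMO of partner B at -7.8 eV at B3LYP-D3(BJ)/def2-SVP and the LUMO of partner B at -0.7 eV at B3LYP-D3(BJ)/def2-SVP. You have two pairings to compare, each with a filled orbital on one side and an empty orbital on the other. Which pairing is the closer? The gap from the HOMO of partner B to the LUMO of partner A at B3LYP-D3(BJ)/def2-SVP, 6.5 eV, is larger than the gap from the HOMO of partner A to the LUMO of partner B at B3LYP-D3(BJ)/def2-SVP, 6.0 eV. Keep the question of electron flow open; we come back to it at the transition state.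

As drawn, from left to right, this step is a haloboration of an alkyne, boron and the halogen adding to one side over four centres.

Now read the structures. In the alkyne, C1 carries one hydrogen, and C2 carries the aromatic ring with its fluorine. Boron carries two methyl groups and a chlorine. Two bonds form, C1-B4 and C2-Cl3, and one breaks, B4-Cl3. C1-C2 is drawn triple in the reactant and double in the product. Boron goes to the carbon with the hydrogen, and chlorine goes to the carbon with the ring. By bond order is meant the Wiberg bond order in the IAO basis, by charge the IAO charge, at B3LYP-D3(BJ)/def2-SVP. Three questions are open, then. Do the three bonds change at one pace? Where between reactant and product does the transition state lie? And what does the step cost?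

Go to the saddle point. The optimised structure has C1-B4 at 1.67 Å and C2-Cl3 at 2.49 Å and B4-Cl3 at 2.05 Å at the transition state. How far has each bond come? C1-B4 has made 69% of its change in bond order, and B4-Cl3 has made 42% of its change in bond order. C2-Cl3 has made 22% of its change in bond order. Put in order, C1-B4 is further along than B4-Cl3 at the transition state, and B4-Cl3 is further along than C2-Cl3 at the transition state. And the position on the path? The three forming and breaking bonds have made 44% of their change in bond order on average at the transition state, and the transition state is central.

Now back to the electrons: which partner has given them up? Partner A has given up 0.34 e of charge at the transition state, and partner B has taken up 0.34 e of charge at the transition state. Look at the carbon that is taking the chlorine, where the calculation has C2 with a charge of -0.02 e at the reactant end of the path and C2 with a charge of 0.17 e at the transition state.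

Time for energies. Here the level is ωB97M-V/def2-TZVP//B3LYP-D3(BJ)/def2-SVP in the gas phase, energies are told in electronic energy and a barrier is measured from the complex of the two partners, save where something else is named. What does it cost to bend each partner into shape? The electronic distortion energy of partner B at B3LYP-D3(BJ)/def2-SVP in the gas phase, 30.1 kcal/mol, is larger than that of partner A, 18.3 kcal/mol. Against that stands an electronic interaction energy of -36.5 kcal/mol between the two distorted partners at the transition state at B3LYP-D3(BJ)/def2-SVP in the gas phase. How high is the step, then? The calculation gives a barrier of 20.6 kcal/mol at ωB97M-V/def2-TZVP//B3LYP-D3(BJ)/def2-SVP in the gas phase, in electronic energy, above the complex of the two partners. And where does it end? The path closes with a reaction energy of -6.8 kcal/mol at ωB97M-V/def2-TZVP//B3LYP-D3(BJ)/def2-SVP in the gas phase, in electronic energy, between the minima at the two ends of the path.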